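In `CC(C)(C)[C@H:9]([CH:6]=[CH2:8])[O:1][C:7](C(Cl)(Cl)Cl)=[NH:4]>>CC(C)(C)/[CH:9]=[CH:6]\[CH2:8][NH:4][C:7](C(Cl)(Cl)Cl)=[O:1]`, the bond to make is N4-C8 and the bond to break is O1-C9. As drawn, from left to right, this step is a [3,3]-sigmatropic rearrangement of an allylic imidate to an amide (the Overman type). On the left stands an allylic imidate. O1 links C9 to C7, and C7 carries a trichloromethyl group and a double bond to N4, whose other partner is one hydrogen. C9 is a stereocentre as drawn: besides O1 it bears a hydrogen, a tert-butyl group and a vinyl group, in which C6 is double-bonded to the terminal methylene carbon C8. On the right stands an amide. N4 now joins C7 to C8, C7 is the carbonyl carbon with O1 as its oxygen, and C8 is a methylene group between N4 and C6. C7-O1 rises to a double bond. N4-C7 drops to a single bond. In the allyl part, C6-C8 drops to a single bond and C9-C6 rises to a double bond. This new alkene is drawn with the tert-butyl group on C9 and the methylene carbon C8 on C6 on the same side of it. C9, as a member of that double bond, is no longer a stereocentre in the drawing. All energies are electronic energies in the gas phase; reaction energies are differences between the reactant and the product, each at its lowest located minimum; both levels are run on one set of geometries, from B3LYP-D3(BJ)/def2-SVP. From B3LYP-D3(BJ)/def2-SVP to B3LYP-D3(BJ)/def2-TZVP this step's reaction energy goes from -14.8 kcal/mol to -13.4 kcal/mol: the reaction energy shifts by +1.4 kcal/mol. Within the class, over 279 counted steps, the median shift is +1.6 kcal/mol and eight of ten fall between +0.6 kcal/mol and +2.5 kcal/mol; among those counted, this step lies inside that span. For a further step of this class, add 1.6 kcal/mol to its reaction energy at B3LYP-D3(BJ)/def2-SVP to estimate the one at B3LYP-D3(BJ)/def2-TZVP, usually to within 1.0 kcal/mol, that span's farthest reach from its median; the margin is on the shift between the two levels alone, not on how accurate either level is. This step by the rule: -14.8 kcal/mol plus 1.6 kcal/mol comes to -13.2 kcal/mol; the calculation at B3LYP-D3(BJ)/def2-TZVP has -13.4 kcal/mol; the difference, 0.2 kcal/mol, is inside the margin.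

How often such an estimate holds was counted on some computed cases of the class; for further cases it may hold less often.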